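A: Read the reactant `C[C:8](=O)[NH:4][CH2:6]C` as drawn. N4 sits between two carbons. C8 is a carbonyl carbon with its oxygen and a methyl group; C6 carries a methyl group and the hydrogen H6.

B: And the products, `[H]/[N:4]=[CH:6]\C` and `C[CH:8]=O`?

A: C8-H6 forms, C6-H6 breaks and N4-C8 breaks. C6-N4 rises to a double bond. The reacting atoms C6, H6, C8 and N4 make a ring of four atoms at the transition state.

B: What would one say about the barrier from the structures alone?

A: The forecaster reasoned that a four-centre hydrogen shift between carbons that also breaks a strong amide bond should cost a great deal. It expected a very high barrier.

B: And the position of the hydrogen?

A: The forecaster pictured H6 leaving C6 as a hydride toward an electrophilic C8. It thought that the tight ring would keep the bridging hydrogen at long distances from both carbons. The forecaster argued that the acceptor carbon must reorient before it can bind the hydrogen, so it expected the old bond to be further along than the new one at the saddle point. The distance to C8 should then be the longer of the two.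

The energies at ωB97X-D3/def2-TZVP are electronic energies in the gas phase, each side as the set optimised it, the molecules of a side together as one complex: the energies and the saddle point come from the data set of Grambow, Pattanaik and Green, which checked that the motion of the imaginary mode fits the bonds that change and reports no path followed down from the saddle point. Ours, at B3LYP-D3(BJ)/def2-SVP on the set's geometries, are the bond orders (Wiberg, IAO basis), the IAO charges and any energy named at that level.

B: How long are the three bonds in the ring?

A: The optimised saddle point has lengths of 1.27 Å for C8-H6 and 1.59 Å for C6-H6 and 1.74 Å for N4-C8 at the transition state. For reference, the hydrogen sits on C6 with C6-H6 measuring 1.09 Å in the reactant, and the amide bond shows N4-C8 measuring 1.36 Å.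

B: The new bond to hydrogen: the blind forecast of 1.52 Å for C8-H6 at the transition state was 0.25 Å too long.

A: The forecast of 1.48 Å for C6-H6 was 0.11 Å too short, which counts as a hit.

B: How far has each bond come in bond order?

A: By the computed shares, C6-H6 has made 74% of its change in bond order, and C8-H6 has made 62% of its change in bond order. For the amide bond, N4-C8 has made 55% of its change in bond order.

B: On those two bonds to hydrogen, the blind forecast that C6-H6 would be further along than C8-H6 at the transition state has the numbers leaning its way: the bond orders put C6-H6 ahead, though the lead is not wide enough on every measure for a firm call.

A: Over the ring as a whole, the three forming and breaking bonds have made 64% of their change in bond order on average at the transition state, and this is a late transition state.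

B: How high is the climb?

A: The calculation finds a 91.2 kcal/mol barrier above the reactant. As for the height, the blind forecast of 88.0 kcal/mol for the barrier was 3.2 kcal/mol too low.

B: And the two sides?

A: They are set apart by a reaction energy of 35.1 kcal/mol.

B: That leaves the way back.

A: It has a reverse barrier of 56.1 kcal/mol above the products' complex.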